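Which number is the barrier of the step `Br[C:4]([CH:3]=[CH2:6])=[CH2:7].COCC[CH:2]=[O:5]>>COCC[C@@H:2]1[CH2:7][C:4](Br)=[CH:3][CH2:6][O:5]1`, once the kind of energy and the starting point of the count are chosen?

Bromine sits on C4, the internal diene carbon that holds the methylene end C7 by a double bond and is joined to C3, which carries the second methylene end C6. The aldehyde carbon C2 bears a methoxyethyl chain and is double-bonded to O5. Two bonds must form, C7-C2 and C6-O5. C2-O5 drops to a single bond. C7-C4 and C3-C6 each drop to a single bond, and C4-C3 rises to a double bond. The product is a ring of six atoms: O5, C2, C7, C4, C3 and C6, with the bromine on C4. The step drawn here, read from left to right, is a hetero-Diels-Alder reaction of a diene with a heterodienophile.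

The forecaster reasoned that the bromine on C4 would withdraw electrons and give the diene no help in donating into the carbonyl. The forecaster judged that a simple aldehyde with no Lewis acid would react sluggishly. From these structures one would expect a barrier above that of an all-carbon addition to an activated partner. The forecaster thought that trading two pi bonds for two new single bonds should release energy. It reasoned that the strong carbonyl pi bond and the unpaid loss of diene conjugation would make the release smaller than in the all-carbon case.

For what follows, the level is ωB97M-V/def2-TZVP//B3LYP-D3(BJ)/def2-SVP in the gas phase, the energies are given in electronic energy and a barrier is counted from the separated molecules, unless something else is named. The calculation finds a barrier that comes to 24.7 kcal/mol in electronic energy above the separated molecules at ωB97M-V/def2-TZVP//B3LYP-D3(BJ)/def2-SVP in the gas phase. On the height of the climb, the blind forecast of 28.0 kcal/mol for the barrier in electronic energy above the separated molecules at ωB97M-V/def2-TZVP//B3LYP-D3(BJ)/def2-SVP in the gas phase lies 3.3 kcal/mol over the calculated value.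

The same saddle point carries other numbers as the kind of energy changes. Zero-point energy enters first, with a barrier that comes to 26.8 kcal/mol in electronic energy with zero-point energy above the separated molecules at ωB97M-V/def2-TZVP//B3LYP-D3(BJ)/def2-SVP in the gas phase. Enthalpy comes next, with a barrier that comes to 25.9 kcal/mol in enthalpy above the separated molecules at ωB97M-V/def2-TZVP//B3LYP-D3(BJ)/def2-SVP in the gas phase. Free energy brings a barrier that comes to 40.0 kcal/mol in free energy (harmonic, 1 atm) above the separated molecules at ωB97M-V/def2-TZVP//B3LYP-D3(BJ)/def2-SVP in the gas phase. The treatment of low modes brings a barrier that comes to 41.0 kcal/mol in free energy (low modes after Grimme, 1 atm) above the separated molecules at ωB97M-V/def2-TZVP//B3LYP-D3(BJ)/def2-SVP in the gas phase. The standard state for dissolved species is a concentration of unit molarity for every molecule, in place of unit pressure of a gas. Under that standard state the count shows a barrier that comes to 38.1 kcal/mol in free energy (harmonic, 1 M) above the separated molecules at ωB97M-V/def2-TZVP//B3LYP-D3(BJ)/def2-SVP in the gas phase. The same standard state with the low-mode treatment carries a barrier that comes to 39.1 kcal/mol in free energy (low modes after Grimme, 1 M) above the separated molecules at ωB97M-V/def2-TZVP//B3LYP-D3(BJ)/def2-SVP in the gas phase.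

The count can also begin at the complex that the two partners form. From that zero the calculation has a barrier that comes to 28.0 kcal/mol in electronic energy above the complex of the two partners at ωB97M-V/def2-TZVP//B3LYP-D3(BJ)/def2-SVP in the gas phase. In free energy the same zero carries a barrier that comes to 31.6 kcal/mol in free energy (low modes after Grimme, 1 M) above the complex of the two partners at ωB97M-V/def2-TZVP//B3LYP-D3(BJ)/def2-SVP in the gas phase. Counted from the complex of the two partners the barrier in electronic energy at B3LYP-D3(BJ)/def2-SVP in the gas phase is 4.7 kcal/mol higher than counted from the separated molecules. One caution: in a basis of this size each partner borrows the other's basis functions once the two are close, which lowers the complex and the transition state by a few kcal/mol against the separated molecules (basis-set superposition).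

The blind forecast of -17.0 kcal/mol for the reaction energy in electronic energy between the separate, relaxed molecules of the two sides at ωB97M-V/def2-TZVP//B3LYP-D3(BJ)/def2-SVP in the gas phase lies 12.8 kcal/mol over the calculated value. The step has a reaction energy of -29.8 kcal/mol in electronic energy between the separate, relaxed molecules of the two sides at ωB97M-V/def2-TZVP//B3LYP-D3(BJ)/def2-SVP in the gas phase. The path has a reaction energy of -24.4 kcal/mol in electronic energy between the minima at the two ends of the path at ωB97M-V/def2-TZVP//B3LYP-D3(BJ)/def2-SVP in the gas phase. The path also shows a reaction energy of -23.1 kcal/mol in electronic energy between the minima at the two ends of the path at B3LYP-D3(BJ)/def2-SVP in the gas phase.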